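Take the reaction `C/[N:1]=[N+:5](\C)[N-:2]C1CC1.Cl[C:3]#[CH:9]>>C[N:1]1[N:5](C)[N:2](C2CC2)[C:3](Cl)=[CH:9]1` and ask which bonds you have to make: N1-C9 and N2-C3. As drawn, from left to right, this step is a 1,3-dipolar cycloaddition of an azimine to an alkyne. What do you meet on the left? The azimine `C/[N:1]=[N+:5](\C)[N-:2]C1CC1` is an open chain of three nitrogens, running N1, N5, N2. N1 and N5 share a double bond, N5 bears the formal positive charge and N2 the formal negative charge. Its partner, the alkyne `[CH:9]#[C:3]Cl`, has its triple bond between C3 and C9. What sits on these reacting atoms? N1 and N5 each carry a methyl group, and N2 carries a cyclopropyl group. C3 carries chlorine, and C9 carries hydrogen. You can now see how the ends pair up: the nitrogen with the cyclopropyl group meets the carbon with the chlorine, and the terminal nitrogen with the methyl group meets the carbon with the hydrogen. And on the right? You find one molecule, `C[N:1]1[CH:9]=[C:3](Cl)[N:2](C2CC2)[N:5]1C`, a five-membered ring made of N1, N5, N2, C3 and C9, drawn with no formal charges. Which bonds are gone? No atom leaves either molecule, and no link is cut outright. The double bond N1-N5 drops to a single bond, and the triple bond C9-C3 drops to a double bond. A single level serves throughout, B3LYP-D3(BJ)/def2-SVP in the gas phase, for geometries and harmonic frequencies too; the class is one in which two molecules become one; both reaction energies are differences between the separate, relaxed molecules of the two sides, product side less reactant side. The electronic reaction energy of this step, -61.2 kcal/mol, becomes -57.4 kcal/mol with zero-point energy: the correction amounts to +3.8 kcal/mol. Every vibration keeps some energy even at absolute zero, its zero-point energy; two molecules end as one, so free motion has turned into further vibrations, and the product side holds more zero-point energy. For the 22,029 computed steps of whatever class in which two molecules become one, the largest with 28 non-hydrogen atoms, the corrections centre on a median of +4.5 kcal/mol, with four in five between +3.4 kcal/mol and +5.6 kcal/mol; for a similar step of a class not counted here: add 4.5 kcal/mol to its electronic reaction energy; margin 1.1 kcal/mol. That margin comes from the classes counted, most of them cycloadditions, and holds less often outside them. Narrowed to this class (413 counted steps) the median correction is +4.1 kcal/mol and four in five fall between +3.6 kcal/mol and +4.5 kcal/mol; the step told here stands inside that range. For a further step of the class: add 4.1 kcal/mol to its electronic reaction energy to obtain the one with zero-point energy; margin 0.5 kcal/mol (how far that range reaches from its median); both margins are on the correction between the two kinds of energy, neither on the level's own error. This step by the coarser rule: -56.7 kcal/mol, against -57.4 kcal/mol from the calculation, a gap of 0.7 kcal/mol, inside that rule's margin of 1.1 kcal/mol. By the class's rule the estimate is -61.2 kcal/mol plus 4.1 kcal/mol, or -57.1 kcal/mol: a gap of 0.3 kcal/mol to the computed -57.4 kcal/mol, inside that rule's margin of 0.5 kcal/mol; on this step the class's rule is the closer of the two.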